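`N#C/[CH:9]=[CH:5]/Cl.C[C:2](=[O:7])[O:10][OH:8]`

Notes on this epoxidation step, structures only to begin with. On the alkene, C9 carries the cyano group and C5 carries a chlorine, each of these two carbons also holds one hydrogen, and as drawn the cyano group and the chlorine stand on opposite sides of the double bond. On the peracid, C2 carries a methyl group, a doubly bonded O7 and a singly bonded O10; O10 is joined to O8, and O8 ends in H8.

The step as drawn: `N#C/[CH:9]=[CH:5]/Cl.C[C:2](=[O:7])[O:10][OH:8]>>N#C[C@@H:9]1[C@@H:5](Cl)[O:8]1.C[C:2]([OH:7])=[O:10]`.

Start with O8, the atom that changes partners. It begins on O10 and H8 and ends on C9 and C5, closing a three-membered ring of C9, C5 and O8 in `N#C[C@H:9]1[O:8][C@@H:5]1Cl`. The cyano group stays on C9 and the chlorine stays on C5. Which alkene carbon does O8 bond to? Both: C9-O8 forms and C5-O8 forms, while C9-C5 drops to a single bond. The O8-O10 bond breaks.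

Now the hydrogen. The chain linking O8 to O7 runs through O10 and C2, and H8 ends on O7 at the far end of that chain: O8-H8 breaks and H8-O7 forms. C2 keeps both of its oxygens, but they trade roles. O10-C2 rises to a double bond and C2-O7 drops to a single bond, so the former carbonyl oxygen O7 becomes the hydroxyl oxygen of acetic acid, `CC(=O)O`. Count for the whole step: three bonds form, two break, and three more change order.

How high is the barrier for all of this?

Energies are electronic, at B3LYP-D3(BJ)/def2-SVP; the barrier is counted from the complex of the two partners; each number in a solvent rests on single points at the gas-phase geometries and is set against the gas phase; 0.5 kcal/mol or less counts as about the same. The calculation arrives at a barrier of 28.1 kcal/mol in the gas phase. For acetonitrile, the conductor-like model lowers the barrier by 1.4 kcal/mol; SMD lowers it by 1.1 kcal/mol. For toluene, the conductor-like model lowers the barrier by 0.8 kcal/mol; SMD lowers it by 0.7 kcal/mol. Acetonitrile leaves the barrier 0.6 kcal/mol below where toluene leaves it, both in the conductor-like model. The charges are IAO charges. The named atoms as drawn are C9 and C5 of the alkene and C2, O7, O10, O8 and H8 of the peracid, and the bonds that change at them are C9-O8, C5-O8, H8-O7, O8-H8, O8-O10, O10-C2, C9-C5 and C2-O7. Signs aside, the named atoms bear about as much charge at the transition state as at the reactant end of the path. Of every 100 steps computed alike whose named atoms bear about as much charge, signs aside, at the transition state, acetonitrile in the conductor-like model lowers the barrier in 51, leaves it about the same in 33 and raises it in 16: this step is one of the 51 with the lower barrier; in SMD acetonitrile lowers this step's barrier.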